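Start with the drawing: `Br[C:2]#[N+:3][O-:6].CC(=O)[C:4](C)=[CH2:1]>>CC(=O)[C@@:4]1(C)[C:2](Br)=[N:3][O:6][CH2:1]1`. The dipole is `[O-:6][N+:3]#[C:2]Br`, with its carbon C2 and its oxygen O6 as the reacting ends. In the alkene `[CH2:1]=[C:4](C)C(C)=O`, C1 is the bare methylene end, while C4 carries a methyl group and an acetyl group. Two bonds form, C2-C4 and O6-C1, and a five-membered ring closes. The other reaction, `Br[C:2]#[N+:3][O-:6].CC(=O)N[C:4](C)=[CH2:1]>>CC(=O)N[C@@:4]1(C)[C:2](Br)=[N:3][O:6][CH2:1]1`, differs in one group: its alkene is `[CH2:1]=[C:4](C)NC(C)=O`, with an acetamido group on C4 in place of the acetyl group. The change sits directly on an atom that gains a bond.

From the structures alone the forecaster reasoned that the acetamido nitrogen would feed its lone pair into the alkene and leave C4 as the electron-poor end. It expected a mismatch, with electrophilic C2 going to C4 and nucleophilic O6 going to nucleophilic C1. The acetamido member would also have to give up its nitrogen conjugation at the transition state. The forecaster reasoned that the acetyl group would withdraw from the alkene and make C1 the electrophilic end, just where O6 would bond. It expected the acetyl member to have the lower barrier and guessed a figure for the gap.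

The setting, unless another is named: electronic energy, ωB97M-V/def2-TZVP//B3LYP-D3(BJ)/def2-SVP, the gas phase, with a barrier measured from the complex of the two partners. The blind forecast that the acetyl member would have the lower barrier holds: the barrier in electronic energy above the complex of the two partners at ωB97M-V/def2-TZVP//B3LYP-D3(BJ)/def2-SVP in the gas phase for the acetamido member, 22.9 kcal/mol, is higher than that for the acetyl member, 14.1 kcal/mol. On the size of the gap, the blind forecast of 2.5 kcal/mol for the gap by which the acetyl member would lie below the other, both barriers taken in electronic energy above the complex of the two partners at ωB97M-V/def2-TZVP//B3LYP-D3(BJ)/def2-SVP in the gas phase, came out 6.3 kcal/mol too small. Going from the acetyl member to the acetamido member, the barrier in electronic energy above the complex of the two partners at ωB97M-V/def2-TZVP//B3LYP-D3(BJ)/def2-SVP in the gas phase of the acetamido member lies 8.8 kcal/mol above that of the acetyl member.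

Now the transition states. The changed group stands on C4. The bond to ask about next is C2-C4. C2-C4 at the transition state of the acetyl member, 2.33 Å, is longer than that bond at the transition state of the acetamido member, 2.28 Å. The optimised structures have 2.33 Å for C2-C4 and 2.24 Å for O6-C1 at the transition state of the acetyl member and 2.28 Å for C2-C4 and 2.26 Å for O6-C1 at the transition state of the acetamido member. By bond order is meant the Wiberg bond order in the IAO basis, at B3LYP-D3(BJ)/def2-SVP. On the remaining measures, the two members are about the same in the O6-C1 distance, the share of its change in bond order that C2-C4 has made and the share of its change in bond order that O6-C1 has made, all at the transition state. At the transition state of the acetyl member, O6-C1 and C2-C4 are about equally far along. The transition state is early in both members.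

The ring then closes to the product of each member. As for where the step ends, the reaction energy in electronic energy between the minima at the two ends of the path at ωB97M-V/def2-TZVP//B3LYP-D3(BJ)/def2-SVP in the gas phase for the acetamido member, -44.2 kcal/mol, is higher than that for the acetyl member, -50.3 kcal/mol.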